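`CS[C:10]1=[C:8](C)[C@@:9]2(C(F)(F)F)[C:4](=O)[O:6][C@@H:7]1[CH:1]=[CH:11]2>>O=[C:4]=[O:6].CS[c:10]1[cH:7][cH:1][cH:11][c:9](C(F)(F)F)[c:8]1C`

`CS[C:10]1=[C:8](C)[C@:9]2(F)[C:4](=O)[O:6][C@H:7]1[CH:1]=[CH:11]2>>O=[C:4]=[O:6].CS[c:10]1[cH:7][cH:1][cH:11][c:9](F)[c:8]1C`

The pair shown is made of two reactions of a single class: each time, from left to right as drawn, a retro-Diels-Alder loss of carbon dioxide from the bicyclic adduct of a 2-pyrone and an alkyne.

The single change between the two structures is the group on C9: the trifluoromethyl member carries a trifluoromethyl group there, the fluoro member a fluorine atom. On the left-hand side of each reaction stands one molecule, a bicyclic adduct with C9 and C7 as its bridgeheads. Three bridges join them: C4 and O6, a lactone link with its carbonyl at C4; C8 and C10; and C11 and C1. On the right-hand side stand two molecules: carbon dioxide, made of C4, O6 and the carbonyl oxygen, and a substituted benzene ring made of the six carbons C7, C1, C11, C9, C8 and C10. In both members two bonds break, C9-C4 and C7-O6, and no pair of atoms is newly joined. C4-O6 rises to a double bond. C9-C11, C9-C8, C1-C7 and C7-C10 gain double-bond character as bonds of the benzene ring, and C11-C1 and C8-C10, drawn double on the left-hand side, become bonds of that same ring. On the left-hand side the changed group sits on C9, an atom whose bond to C4 breaks. C7, the carbon of the other breaking bond, is the opposite bridgehead and no neighbour of C9. On the right-hand side the group sits on the ring carbon C9, between C8 and C11 and opposite C7, and carbon dioxide holds no part of it.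

A difference of 1.0 kcal/mol or less is too close to call; above that, the lower reaction energy is the more negative or less positive one; neither the kind of energy nor the medium changes: each number is an electronic reaction energy in the gas phase; for both members the reaction energy is taken between the separate, relaxed molecules of the two sides, right-hand side less left-hand side; the four numbers rest on the structures optimised at B3LYP-D3(BJ)/def2-SVP.

Taken at B3LYP-D3(BJ)/def2-SVP, the reaction energy is -46.0 kcal/mol in the trifluoromethyl member's case and -48.4 kcal/mol in the fluoro member's; the difference comes to 2.4 kcal/mol, and the lower value belongs to the fluoro member.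

The reaction energies at B3LYP-D3(BJ)/def2-TZVP are -52.9 kcal/mol (the trifluoromethyl member) and -53.5 kcal/mol (the fluoro member); the two differ by 0.6 kcal/mol: too close to call.

The difference, the fluoro member's reaction energy less the trifluoromethyl member's, is itself a reaction energy: that of a formal exchange, the fluoro member's reaction run forwards and the trifluoromethyl member's run backwards.

From B3LYP-D3(BJ)/def2-SVP to B3LYP-D3(BJ)/def2-TZVP, -6.9 kcal/mol is the shift of the trifluoromethyl member's reaction energy and -5.1 kcal/mol that of the fluoro member's; the difference between the two changes by 1.8 kcal/mol, from -2.4 kcal/mol to -0.6 kcal/mol.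

Within the class (329 counted pairs from 247 reactions), a pair's difference changes by a median of 0.3 kcal/mol, against 5.4 kcal/mol for a reaction energy alone, both as sizes; in eight pairs out of ten the change is 0.5 kcal/mol or less; ranking is possible at B3LYP-D3(BJ)/def2-SVP for 250 pairs: at B3LYP-D3(BJ)/def2-TZVP the ranking comes out the same in 231, opposite in none, too close to call in 19; the pairs counted for the class include this pair.

For one more pair from the class, no correction is applied: the difference at B3LYP-D3(BJ)/def2-SVP is taken over at B3LYP-D3(BJ)/def2-TZVP, and eight times out of ten that misses by 0.5 kcal/mol or less; the lower member stays the lower in 231 of 250 pairs that can be ranked; single reaction energies are shifted at least twice as much, 5.4 kcal/mol against 0.3 kcal/mol in the median; what is measured is the change of level, not the error of either level.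

Carried over unchanged, this pair's difference would be off by 1.8 kcal/mol, outside the 0.5 kcal/mol allowed; and a ranking is possible at B3LYP-D3(BJ)/def2-SVP (the fluoro member lower) but not at B3LYP-D3(BJ)/def2-TZVP.

How often such an estimate holds was counted on some computed cases of the class; for further cases it may hold less often.

The reaction energies are better taken from ωB97M-V/def2-TZVP, which on the same geometries gives -43.0 kcal/mol for the trifluoromethyl member and -44.4 kcal/mol for the fluoro member.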